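I look at the drawings first. The 3-methoxyphenyl member is `[BH3-:6][NH3+:1].COc1cccc([C:2](C(F)(F)F)=[O:5])c1>>[BH2:6][NH2:1].COc1cccc([C@@H:2](C(F)(F)F)[OH:5])c1`. The 2-pyridyl member is `[BH3-:6][NH3+:1].FC(F)(F)[C:2](c1ccccn1)=[O:5]>>[BH2:6][NH2:1].FC(F)(F)[C@H:2](c1ccccn1)[OH:5]`. C2 is the carbonyl carbon, double-bonded to O5 and bonded to a trifluoromethyl group in both members. The partner is ammonia borane, `[BH3-:6][NH3+:1]`, with H6 on B6 and H1 on N1. I read four bond changes off the labels. H6-C2 forms and H1-O5 forms. B6-H6 breaks and H1-N1 breaks. One group differs, and it sits directly on C2, a reacting atom. In one ketone it is a benzene ring with a methoxy group meta to C2. In the other it is a pyridine ring, with its ring nitrogen next to the ring carbon bonded to C2.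

The forecaster reasoned that delivery of H6 to C2 would set the barrier. It expected the ring nitrogen of the 2-pyridyl group to pull electron density away from C2 and make the carbonyl more electrophilic. The forecaster judged that the 3-methoxyphenyl ring would behave like phenyl. It thought the ring nitrogen might also take a weak contact from the protons on N1 in the cyclic arrangement. The forecaster expected the 2-pyridyl member to have the lower barrier. It thought the trifluoromethyl group would already dominate both ketones, and it thought the gap would stay moderate.

Energies are given in electronic energy at ωB97M-V/def2-TZVP//B3LYP-D3(BJ)/def2-SVP in the gas phase, unless something else is named, and a barrier is counted from the separated molecules. The blind forecast that the 2-pyridyl member would have the lower barrier holds: the barrier in electronic energy above the separated molecules at ωB97M-V/def2-TZVP//B3LYP-D3(BJ)/def2-SVP in the gas phase for the 2-pyridyl member, 1.5 kcal/mol, is lower than that for the 3-methoxyphenyl member, 2.9 kcal/mol. The size of the gap comes next: the blind forecast of 2.5 kcal/mol for the gap by which the 2-pyridyl member would lie below the other, both barriers taken in electronic energy above the separated molecules at ωB97M-V/def2-TZVP//B3LYP-D3(BJ)/def2-SVP in the gas phase, came out 1.1 kcal/mol too large, which counts as a hit. In the calculation, the barrier in electronic energy above the separated molecules at ωB97M-V/def2-TZVP//B3LYP-D3(BJ)/def2-SVP in the gas phase of the 2-pyridyl member lies 1.4 kcal/mol below that of the 3-methoxyphenyl member.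

Now the transition states, bond by bond. By bond order is meant the Wiberg bond order in the IAO basis, by charge the IAO charge, at B3LYP-D3(BJ)/def2-SVP. Where do the two saddle points sit on the path? The transition state is early in both members.

The changed group stands on C2. My question goes to H6-C2. At the transition state of the 3-methoxyphenyl member, H1-N1 is less advanced than H6-C2, and H6-C2 is further along than H1-N1 at the transition state of the 2-pyridyl member.

Then I take B6-H6, the bond that frees H6. B6-H6 is further along than H1-N1 at the transition state of the 3-methoxyphenyl member, and at the transition state of the 3-methoxyphenyl member, B6-H6 is further along than H1-O5. Now the 2-pyridyl member. B6-H6 is further along than H1-N1 at the transition state of the 2-pyridyl member, and at the transition state of the 2-pyridyl member, H1-O5 is less advanced than B6-H6.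

That leaves the two bonds around H1. H1-O5 and H1-N1 are about equally far along at the transition state of the 3-methoxyphenyl member, and H1-O5 and H1-N1 are about equally far along at the transition state of the 2-pyridyl member.

I set the two saddle points side by side as a whole. The two members are about the same in the mean share of their change in bond order that the four forming and breaking bonds have made, the charge on H1, the charge on N1, the charge on B6, the charge on H6, the charge on C2, the charge on O5 and the synchronicity, all at the transition state.

Where does the step end? The reaction energy in electronic energy between the separate, relaxed molecules of the two sides at ωB97M-V/def2-TZVP//B3LYP-D3(BJ)/def2-SVP in the gas phase for the 3-methoxyphenyl member, -26.6 kcal/mol, is higher than that for the 2-pyridyl member, -32.0 kcal/mol.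

One pair of barriers remains. The barrier in electronic energy above the separated molecules at B3LYP-D3(BJ)/def2-SVP in the gas phase for the 2-pyridyl member, -4.6 kcal/mol, is lower than that for the 3-methoxyphenyl member, -3.0 kcal/mol.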